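A forecaster looking at this step had the structures, the bonds that change, the level and the medium in front of it, and no number from the calculation. The reaction as drawn is `C1CC1[C:7]#[N+:3][O-:2].CC(=O)[C:6]#[CH:8]>>CC(=O)[c:6]1[c:7](C2CC2)[n:3][o:2][cH:8]1`. As drawn, from left to right, this step is a 1,3-dipolar cycloaddition of a nitrile oxide to an alkyne. Partner A is `[O-:2][N+:3]#[C:7]C1CC1`, which bears O2, N3 and C7, and partner B is `[CH:8]#[C:6]C(C)=O`, which bears C6 and C8.

In partner A, C7 carries the cyclopropyl ring and is drawn with a triple bond to N3. N3 bears the formal positive charge, and O2, bonded to N3, bears the formal negative charge. In partner B, C6 and C8 are joined by a triple bond; C6 carries the acetyl group and C8 is the terminal carbon with its hydrogen. Two bonds form, C7-C6 and O2-C8, and they close a ring of five atoms: O2, N3, C7, C6 and C8. No bond breaks in the drawing. In the product the acetyl group stands on C6, next to C7 with its cyclopropyl ring, and C8 keeps its hydrogen between C6 and O2.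

The forecaster reasoned that the acetyl group would draw electron density out of the alkyne. It concluded that the terminal carbon C8 would be the more electrophilic site and also the easier one to reach. O2 was thought to carry most of the electron density of the dipole. The forecaster expected O2 to attack C8, and it expected the O2-C8 contact to be somewhat further along than the C7-C6 contact. C7-C6 should then be the longer of the two forming bonds, because the forecaster judged that the acetyl group on C6 and the cyclopropyl ring on C7 would make that contact less eager. The forecaster argued that bringing two molecules together would add a large penalty in free energy to an electronic barrier that it judged to be low. The forecaster pictured both new bonds as still partial and the ring as beginning to take shape; it concluded that the transition state would sit in the middle of the path.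

The structure at the top of the path now takes up these points one at a time. Between the two ends stands a transition state with a single imaginary frequency of 411i cm-1, and the path has a single stage. The optimised structure has C7-C6 at 2.27 Å at the transition state. The forecast of 2.28 Å for C7-C6 was 0.01 Å too long, which counts as a hit. For the contact that runs to the oxygen, the geometry shows O2-C8 at 2.21 Å. The forecast of 2.18 Å for O2-C8 was 0.03 Å too short, which counts as a hit. The finished ring has C7-C6 at 1.45 Å at the product end of the path and O2-C8 at 1.33 Å. Of the stretching of the two forming bonds in the imaginary mode, C7-C6 makes up 63%; of the stretching of the two forming bonds in the imaginary mode, O2-C8 makes up 37%.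

Attention turns from distances to the electrons. For this part of the account, by bond order is meant the Wiberg bond order in the IAO basis, by charge the IAO charge, at B3LYP-D3(BJ)/def2-SVP. The new contacts carry a C7-C6 bond order of 0.23 at the transition state and an O2-C8 bond order of 0.24. The bonds inherited from the partners show an N3-O2 bond order of 1.39, a C7-N3 bond order of 2.14 and a C6-C8 bond order of 2.55. O2-C8 and C7-C6 are about equally far along at the transition state, with a synchronicity of 1.00 at the transition state. Across the whole path, the two forming bonds have made 19% of their change in bond order on average at the transition state. The blind forecast that the transition state would be central does not hold: the transition state is early.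

Charge comes next. Between the two molecules, partner A has given up 0.07 e of charge at the transition state, and partner B has taken up 0.07 e of charge at the transition state. On partner A the charge runs from 0.00 e on C7 at the reactant end of the path to 0.06 e on C7 at the transition state. On partner B it runs from -0.09 e on C6 at the reactant end of the path to -0.13 e on C6 at the transition state.

The energies remain. Here the level is ωB97M-V/def2-TZVP//B3LYP-D3(BJ)/def2-SVP in the gas phase, energies are told in free energy (harmonic, 1 atm) and a barrier is measured from the separated molecules, save where something else is named. For the orbitals of the two separate molecules, the gap from the HOMO of partner B to the LUMO of partner A at B3LYP-D3(BJ)/def2-SVP, 7.8 eV, is larger than the gap from the HOMO of partner A to the LUMO of partner B at B3LYP-D3(BJ)/def2-SVP, 4.8 eV. Bending the two molecules into their shapes at the saddle point has its price, and the electronic distortion energy of partner B at B3LYP-D3(BJ)/def2-SVP in the gas phase, 5.8 kcal/mol, is smaller than that of partner A, 15.9 kcal/mol. The 15.9 kcal/mol of electronic energy to distort partner A, the 5.8 kcal/mol of electronic energy to distort partner B and the electronic interaction energy of -16.2 kcal/mol between them add up to the barrier of 5.5 kcal/mol in electronic energy above the separated molecules at B3LYP-D3(BJ)/def2-SVP in the gas phase. For the whole step the calculation has a reaction energy of -70.2 kcal/mol between the separate, relaxed molecules of the two sides, in free energy (harmonic, 1 atm) at ωB97M-V/def2-TZVP//B3LYP-D3(BJ)/def2-SVP in the gas phase. The climb to the transition state comes out as a barrier of 21.7 kcal/mol above the separated molecules, in free energy (harmonic, 1 atm) at ωB97M-V/def2-TZVP//B3LYP-D3(BJ)/def2-SVP in the gas phase. The blind forecast of 25.0 kcal/mol for the barrier in free energy (harmonic, 1 atm) above the separated molecules at ωB97M-V/def2-TZVP//B3LYP-D3(BJ)/def2-SVP in the gas phase was 3.3 kcal/mol too high.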